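What the forecaster could see was the drawing of the two molecules, the bonds that change, the level and the medium; what it could not see was any number from the calculation. The reaction as drawn is `CS(=O)(=O)[N:1]=[N+:5]=[N-:8].CCOC(=O)[C:2]#[CH:3]>>CCOC(=O)[c:2]1[n:8][n:5][n:1](S(C)(=O)=O)[cH:3]1`. The step drawn here, read from left to right, is a 1,3-dipolar cycloaddition of an azide to an alkyne. Partner A is `CS(=O)(=O)[N:1]=[N+:5]=[N-:8]`, which bears N1, N5 and N8, and partner B is `[CH:3]#[C:2]C(=O)OCC`, which bears C2 and C3.

Reading the drawing, the azide chain runs from N1 through N5 to N8, and N1 is the nitrogen bonded to the sulfur of the sulfonyl group. In partner B the triple bond joins C2 and C3; C2 bears the ester group and C3 bears a hydrogen. Two bonds form, N1-C3 and N8-C2, and they close the product's ring of five atoms, which holds N1, N5, N8, C2 and C3.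

The forecaster reasoned that the sulfonyl group would draw electron density from the azide and, mistakenly, that this would make N1 the most electrophilic site of the dipole; the electrophilic end of an azide is the terminal nitrogen, here N8. It reasoned that the ester group would likewise draw density from the alkyne and polarise the triple bond. The forecaster judged that both partners would be electron-poor, so that neither pairing of frontier orbitals should dominate. The forecaster expected the sulfonyl group to activate the dipole and thereby ease the barrier. It reasoned that the alkyne would offer little nucleophilicity and that the easing should stay limited. For the geometry, the forecaster expected the supposedly electrophilic N1 and the polarisable terminal carbon C3 to draw closer, so that N1-C3 should be the shorter of the two forming bonds. It reasoned that the charge of C2 would be drawn toward the carbonyl, which should leave N8-C2 the longer one. The forecaster pictured both distances still distant from their final values and the triple bond only partly bent. It concluded that the transition state would be central.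

Now the calculation takes over. The level is B3LYP-D3(BJ)/def2-TZVP//B3LYP-D3(BJ)/def2-SVP in the gas phase, the energies are given in electronic energy and a barrier is counted from the separated molecules, unless something else is named. The path runs in one stage.

The climb to the saddle point can be split into the cost of distorting each partner and the interaction between the distorted pair. The 21.1 kcal/mol of electronic energy to distort partner A, the 6.7 kcal/mol of electronic energy to distort partner B and the electronic interaction energy of -15.6 kcal/mol between them add up to the barrier of 12.2 kcal/mol in electronic energy above the separated molecules at B3LYP-D3(BJ)/def2-SVP in the gas phase. The electronic distortion energy of partner B at B3LYP-D3(BJ)/def2-SVP in the gas phase, 6.7 kcal/mol, is smaller than that of partner A, 21.1 kcal/mol. The figure for the climb at the home level of this discussion is a barrier that comes to 16.0 kcal/mol above the separated molecules, in electronic energy at B3LYP-D3(BJ)/def2-TZVP//B3LYP-D3(BJ)/def2-SVP in the gas phase. The blind forecast of 17.0 kcal/mol for the barrier in electronic energy above the separated molecules at B3LYP-D3(BJ)/def2-TZVP//B3LYP-D3(BJ)/def2-SVP in the gas phase proved 1.0 kcal/mol too high, which counts as a hit. Across the whole step the calculation gives a reaction energy that comes to -63.0 kcal/mol between the separate, relaxed molecules of the two sides, in electronic energy at B3LYP-D3(BJ)/def2-TZVP//B3LYP-D3(BJ)/def2-SVP in the gas phase.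

The geometry of the saddle point comes next, one forming bond at a time. The optimised structure has N1-C3 at 2.09 Å at the transition state. The forecast of 2.05 Å for N1-C3 proved 0.04 Å too short, which counts as a hit. The second forming bond appears as N8-C2 at 2.25 Å. The forecast of 2.35 Å for N8-C2 proved 0.10 Å too long, which counts as a hit. N1-C3 at the transition state, 2.09 Å, is shorter than N8-C2, 2.25 Å. For comparison, the finished ring has N1-C3 at 1.36 Å at the product end of the path and N8-C2 at 1.37 Å.

Lengths alone leave open how far the bonding has gone, and bond orders speak to that. By bond order is meant the Wiberg bond order in the IAO basis, by charge the IAO charge, at B3LYP-D3(BJ)/def2-SVP. The new bonds appear as N1-C3 with a bond order of 0.32 at the transition state and N8-C2 with a bond order of 0.28. The bond order of N1-C3 at the transition state, 0.32, and that of N8-C2, 0.28, are about the same. The azide chain has N1-N5 with a bond order of 1.38 at the transition state and N5-N8 with a bond order of 2.20, and partner B has C3-C2 with a bond order of 2.49.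

Where, then, does the saddle point stand along the path? N1-C3 has covered 25% of the way to its product bond order, and N8-C2 has covered 21% of the way to its product bond order. On average the two forming bonds stand at 23% of their change in bond order. The calculation adds a synchronicity of 0.92 at the transition state. N1-C3 and N8-C2 are about equally far along at the transition state. The blind forecast that the transition state would be central does not hold: this is an early transition state.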